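A: `C/[C:8](NO)=[CH:3]/[NH2:6]>>C[CH:8](NO)[C-:3]=[NH2+:6]`: C8-H3 forms and C3-H3 breaks. `C=[C:9](/[N:4]=[N:12]/C)[CH:10]=O>>C=[C-:9]/[N+:4](=[N:12]/C)[CH:10]=O`: C10-N4 forms and C9-C10 breaks. One bond forms and one breaks in each.

B: Describe the groups on C8 and C3 in the first reaction.

A: The reactant `C/[C:8](NO)=[CH:3]/[NH2:6]` is an alkene. C8 bears a methyl group and a hydroxyamino group, which is a nitrogen with one hydrogen and a hydroxyl group. C3 bears H3 and the amino group N6. H3 goes from C3 to its neighbour C8. C8-C3 drops to a single bond, and N6-C3 rises to a double bond.

B: Say what C3 looks like at the end.

A: In `C[CH:8](NO)[C-:3]=[NH2+:6]` C3 has no hydrogen, two neighbours and a formal negative charge. N6, still with two hydrogens, carries a formal positive charge. C8 is now a saturated carbon with four partners: the methyl group, the hydroxyamino group, the former H3 and C3. At the transition state three of the four named atoms form a ring, and a bond that changes lies outside it.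

B: The second reaction has no amino group; name what sits on C9.

A: `C=[C:9](/[N:4]=[N:12]/C)[CH:10]=O` is built around C9. C9 holds a terminal methylene end by a double bond, the formyl group with carbon C10, and the azo nitrogen N4. N4 is doubly bonded to N12, and N12 bears a methyl group. The formyl group moves whole, with its oxygen and its hydrogen, from C9 to the neighbour N4.

B: Then N4 ends with three partners.

A: Yes. In `C=[C-:9]/[N+:4](=[N:12]/C)[CH:10]=O` N4 is joined to C9, C10 and N12 and carries a formal positive charge; the double bond to N12 is drawn on both sides of the arrow. C9 keeps the methylene end and N4, and carries a formal negative charge. A bond from the formyl carbon to nitrogen is there at the end that was absent at the start.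

B: Where are the two alike, group for group?

A: Each moves one group from an atom to the atom next to it. Each starts from a drawing free of formal charges and ends with a negative carbon beside a positive nitrogen. The carbon that gives up the group is the one that ends negative, with two neighbours, in both.

B: The formyl group against a hydrogen is one of several differences.

A: The hydrogen lands on carbon, the formyl carbon on nitrogen. The first reaction turns a carbon-carbon double bond into a single one and makes a carbon-nitrogen double bond; the second reaction keeps its three drawn double bonds where they are. The first molecule has a single bond from nitrogen to oxygen and no carbonyl group; the second has a carbonyl group and an azo group. Read for what moves and for how many molecules stand on each side, in the first reaction a hydrogen is among the atoms whose bonds form or break, in the second reaction none is; both start from one molecule and end as one.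

B: The groups are clear, down to the formyl hydrogen; go on.

A: Each barrier is counted from the minimum at the reactant end of the path; all stand at ωB97M-V/def2-TZVP on geometries from B3LYP-D3(BJ)/def2-SVP in the gas phase. A frequency calculation at B3LYP-D3(BJ)/def2-SVP gives the zero-point and thermal terms; the temperature is 298.15 K. The barrier of the first reaction, kind by kind, in kcal/mol: 58.0 (electronic energy), 54.7 (with zero-point energy), 54.5 (enthalpy), 55.0 (free energy, harmonic, 1 atm), 54.9 (free energy, low modes after Grimme, 1 M). From electronic energy to free energy, the second reaction's barrier in kcal/mol reads 62.7 (electronic energy), 61.2 (zero-point energy added), 61.0 (enthalpy), 61.6 (free energy, harmonic, 1 atm), 61.5 (free energy, low modes after Grimme, 1 M).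

B: One molecule stands left of each arrow, and the hydroxyamino group and the formyl group stay attached on the right.

A: Moving the standard state from 1 atm to 1 M leaves both free-energy barriers as they are: in each reaction one species goes in and one saddle point comes out. Apart from the standard state, the last step moves the first reaction's barrier by -0.1 and the second's by -0.1 kcal/mol: the low modes' treatment after Grimme. For the hydrogen shift beside the formyl shift the calculation finds that zero-point energy shifts the first reaction's barrier by -3.3 and the second reaction's by -1.5 kcal/mol; 1.8 kcal/mol lies between the two steps, and the lower one is the first reaction's.

B: Count the bonds to hydrogen in each reactant, group by group.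

A: The first reactant has three on the methyl group, one on the nitrogen and one on the oxygen of the hydroxyamino group, two on N6 and one on C3, eight altogether. The second reactant has two on the methylene end, one on C10 and three on the methyl group of N12, six altogether. C3-H3, which breaks, is one of the eight, and the first reaction has eight modes above 2,500 cm-1 in the reactant and seven at the saddle point; the second has six and six; in both the first count equals the number of bonds to hydrogen atoms.

B: The hydrogen on C10 travels with the formyl group and keeps its bond.

A: Dividing each molecule's motions into the stretches of bonds to hydrogen and the rest, of the two zero-point steps the modes above 2,500 cm-1 give -4.4 in the first reaction and +0.1 kcal/mol in the second, 4.5 kcal/mol apart, the lower in the first reaction; all other modes together give +1.1 in the first and -1.6 kcal/mol in the second. Here, with a hydrogen moving in one drawing and a formyl carbon in the other, as in 79 of 100 pairs of this kind, the reaction with a hydrogen among the atoms whose bonds form or break has the lower zero-point step. The modes above 2,500 cm-1 are the stretches of the bonds to hydrogen; in the first reaction the hydrogen whose bond breaks has no such stretch at the saddle point, and that stretch's zero-point energy comes off the barrier.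

B: Now place the move of H3 from C3 to C8 among other moves of a hydrogen from carbon to carbon.

A: Seen beside its kin, among the 830 reactions from one molecule, where a hydrogen goes from carbon to carbon, the zero-point step has a median of -3.7 and its first and last tenth at -5.2 and -2.7 kcal/mol: the first reaction's, -3.3 kcal/mol, lies between these two tenths. In the formyl shift from C9 to N4, -1.5 kcal/mol is the second reaction's zero-point step; the 5,257 reactions from one molecule with no hydrogen among the atoms whose bonds form or break have a median of -1.9, with the first tenth at -3.3 and the last at -0.8 kcal/mol: it lies between the two tenths.

B: End with the two shifts side by side, hydrogen and formyl group.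

A: Putting the hydrogen shift next to the formyl shift, the second reaction's barrier is the higher in both: by 4.7 kcal/mol in electronic energy and by 6.6 kcal/mol in free energy (low modes after Grimme, 1 M), a gap wider by 1.9 kcal/mol.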